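What a forecaster sees first is the drawn change, `c1cc(C/[C:1](=[O+:9]/[O-:4])[CH2:5]c2ccoc2)co1>>c1cc(C/[C:1]([O:9][OH:4])=[CH:5]\c2ccoc2)co1`. As drawn, from left to right, this step is a 1,4-shift of a hydrogen from the syn alkyl group of a carbonyl oxide to its end oxygen. In the reactant C1 is doubly bonded to O9, O9 carries a positive formal charge, and O4, joined to O9, carries a negative one. C1 also bears two methylene groups, each linked to a furan ring. One of these methylene carbons is C5, and H5 is one of its two hydrogens. Reading across the arrow, H5-C5 breaks and H5-O4 forms. C1-C5 rises to a double bond, and C1-O9 drops to a single bond. The other furan-bearing methylene group stays as drawn on both sides of the arrow.

The forecaster judged the step to be one concerted motion through C1, O9, O4, H5 and C5. It reasoned that the carbon-hydrogen bond would break while the oxygen-hydrogen bond formed and the pi system moved from the carbon-oxygen unit onto the carbon-carbon unit. The forecaster reasoned that the furan ring on C5 would shape the barrier. The developing double bond between C1 and C5 should be conjugated with that ring, and the hydrogen on C5 should be less tightly held. The forecaster concluded that the transition state should gain stabilization compared with a purely alkyl case. The second furylmethyl group was expected to act as a spectator. A barrier somewhat below that of a plain alkyl carbonyl oxide was therefore expected. The forecaster reasoned that the conjugating furan should favour the product-like pi system, which would make a central transition state likelier than a late one. The forecaster pictured H5 shared between C5 and O4, with H5-O4 the shorter of the two distances.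

What remains is to set these expectations beside the calculated path. For the height of the step, barriers are counted from the minimum at the reactant end of the path; unless something else is named they are given in electronic energy, in the gas phase, at ωB97M-V/def2-TZVP//B3LYP-D3(BJ)/def2-SVP. The calculation arrives at a barrier of 14.6 kcal/mol in electronic energy above the minimum at the reactant end of the path at ωB97M-V/def2-TZVP//B3LYP-D3(BJ)/def2-SVP in the gas phase. The blind forecast of 15.5 kcal/mol for the barrier in electronic energy above the minimum at the reactant end of the path at ωB97M-V/def2-TZVP//B3LYP-D3(BJ)/def2-SVP in the gas phase lies 0.9 kcal/mol over the calculated value and counts as a hit. Next comes a reaction energy in electronic energy between the minima at the two ends of the path at ωB97M-V/def2-TZVP//B3LYP-D3(BJ)/def2-SVP in the gas phase that comes to -19.0 kcal/mol.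

The geometry of the moving hydrogen is the next matter. On the carbon side, the path opens with H5-C5 measuring 1.11 Å at the reactant end of the path. The optimised saddle point has H5-C5 measuring 1.34 Å at the transition state. The forecast of 1.32 Å for H5-C5 is 0.02 Å shorter than the calculated value and counts as a hit. On the oxygen side, the path ends with H5-O4 measuring 0.97 Å at the product end of the path. The saddle point itself has H5-O4 measuring 1.37 Å at the transition state. The forecast of 1.28 Å for H5-O4 is 0.09 Å shorter than the calculated value and counts as a hit.

The path has a single stage, and its saddle point has a single imaginary frequency of 1528i cm-1. Within that motion, H5-O4 makes up 60% of the stretching of the two forming and breaking bonds in the imaginary mode, and H5-C5 makes up 40% of the stretching of the two forming and breaking bonds in the imaginary mode.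

For the electronic side of the saddle point, the charges are IAO charges and the bond orders are of Wiberg's kind, in the IAO basis, at B3LYP-D3(BJ)/def2-SVP. The moving hydrogen has 0.18 e on H5 at the reactant end of the path and then 0.24 e on H5 at the transition state. The oxygen that receives it has -0.47 e on O4 at the reactant end of the path and then -0.40 e on O4 at the transition state. The carbon that gives it up has -0.28 e on C5 at the reactant end of the path and then -0.34 e on C5 at the transition state.

The bonds to hydrogen appear in the computed structure as H5-C5 with a bond order of 0.50 and H5-O4 with a bond order of 0.36. In the heavy-atom frame the same structure has C5-C1 with a bond order of 1.27 and C1-O9 with a bond order of 1.33. H5-C5 has covered 44% of the way to its product bond order, and H5-O4 has covered 41% of the way to its product bond order. On average the two forming and breaking bonds stand at 43% of their change in bond order. H5-C5 and H5-O4 are about equally far along at the transition state. The blind forecast that the transition state would be central holds: the saddle point is central.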